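`CO[c:2]1[cH:6][cH:4]o[cH:9]1.C1CC1[CH:3]=[O:7]>>CO[C:2]1=[CH:6][C@H:4]2O[C@@H:9]1[C@@H:3](C1CC1)[O:7]2`

`CO[c:2]1[cH:6][cH:4]o[cH:9]1.C[CH:3]=[O:7]>>CO[C:2]1=[CH:6][C@H:4]2O[C@@H:9]1[C@@H:3](C)[O:7]2`

Read from left to right, both reactions drawn here are of one class: each is a hetero-Diels-Alder reaction of a diene with a heterodienophile.

The diene is the same in both reactions: a furan, a five-membered ring with one oxygen, carrying a methoxy group on C2. The two carbons beside the ring oxygen are C9 and C4; C9 is bonded to C2, and C4 is bonded to C6. The partner is an aldehyde in both, and its carbon-oxygen double bond C3-O7 is the heterodienophile. Two bonds form in each reaction: C9-C3 joins the aldehyde carbon to the furan, and C4-O7 joins the aldehyde oxygen to the furan. No atom leaves. C3-O7 drops to a single bond, C9-C2 and C6-C4 drop to single bonds, and C2-C6 rises to a double bond. The one group that changes sits on C3, an atom that gains a bond: the cyclopropyl member has a cyclopropyl ring there, and the methyl member has a methyl group. Each product is a bridged bicycle with C4 and C9 as bridgeheads, linked by the old ring oxygen, by C6 and C2, and by O7 and C3. The methoxy group stays on C2.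

At 1.0 kcal/mol or less a gap counts as too close to call; for either member a barrier is the height above the separated molecules; the geometries come from B3LYP-D3(BJ)/def2-SVP for both kinds of energy, the harmonic frequencies from the same level; all barriers here come from one level, B3LYP-D3(BJ)/def2-SVP, in the gas phase; zero-point-corrected means that the zero-point energy of the harmonic vibrations is added to the electronic energy.

The cyclopropyl member's barrier stands at 21.6 kcal/mol and the methyl member's at 19.2 kcal/mol in electronic energy: the methyl member has the lower one, by 2.4 kcal/mol.

In the zero-point-corrected energy one finds a barrier of 23.2 kcal/mol for the cyclopropyl member and of 21.4 kcal/mol for the methyl member; between the two lies a gap of 1.8 kcal/mol, the methyl member being the lower.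

With the change of the kind of energy the cyclopropyl member's barrier moves by +1.6 kcal/mol and the methyl member's by +2.2 kcal/mol: the gap (the methyl member's barrier less the cyclopropyl member's) goes from -2.4 kcal/mol to -1.8 kcal/mol and so moves by 0.6 kcal/mol.

Taking the counted pairs of the class together, 509 pairs of 516 reactions, barriers move by 2.1 kcal/mol in the median, gaps by 0.2 kcal/mol, each taken without its sign; in eight of ten pairs the gap moves by 0.4 kcal/mol at most; 357 of the pairs have a gap that is called in electronic energy: in the zero-point-corrected energy the order is kept in 344 of these, turned round in none and too close to call in 13; this pair is among those counted.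

As for a further pair of this class, the estimate of the gap in the zero-point-corrected energy is the gap in electronic energy, to within 0.4 kcal/mol in eight cases of ten; a barrier by itself moves by 2.1 kcal/mol in the median, at least twice as far as a gap (0.2 kcal/mol); what is counted is how the change of the kind of energy carries through a pair, not the error of the harmonic treatment.

The gap of this pair moves by 0.6 kcal/mol, which lies beyond the 0.4 kcal/mol of eight in ten; and the order stands: the lower barrier is the methyl member's in electronic energy and in the zero-point-corrected energy.

How often such an estimate holds was counted on some computed cases of the class; for further cases it may hold less often.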